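The forecaster thought first of the ring in this drawing: `CN(C)C(=O)C[CH2:5][c:1]1[n:3][o:7][c:6](=O)[o:8]1>>CN(C)C(=O)C[CH2:5][N:3]=[C:1]=[O:8].O=[C:6]=[O:7]`. The step drawn here, read from left to right, is a loss of carbon dioxide from a dioxazolone to an isocyanate (the Lossen type).

What can be read off before any number? The reactant ends in a five-membered ring, and a chain of two methylene groups ties that ring to a dimethylamide group. C5 is the methylene end of the chain, bonded to the ring at C1. From C1 the ring runs through N3, O7, C6 and O8 back to C1, and C6 also bears a carbonyl oxygen. Comparing the two sides, C5-C1 breaks, N3-O7 breaks, C6-O8 breaks and C5-N3 forms. C1-O8 rises to a double bond in the isocyanate, and O7-C6 rises to a double bond in carbon dioxide.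

What did that drawing suggest about the cost? The forecaster reasoned that C5 would get no special electronic help from the distant amide. It expected the weak N3-O7 bond and the departure of carbon dioxide to ease the barrier. It thought that cleaving bonds while moving an unactivated alkyl group would demand considerable reorganization. From that balance the forecaster inferred a value for the barrier.

And the shape of the saddle point? The forecaster pictured C5 bridging C1 and N3 with C5-C1 stretched. It expected C6-O8 to be elongated but still short of release. The forecaster reasoned that several partly broken bonds and a partly formed C5-N3 would place the transition state between reactant and product. It concluded that the transition state would be central.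

Each of these claims needs a number, and an energy needs a stated footing. Here, the level is ωB97M-V/def2-TZVP//B3LYP-D3(BJ)/def2-SVP in the gas phase and the energies are given in free energy (low modes after Grimme, 1 atm), unless something else is named; a barrier is counted from the reactant at its lowest located minimum. How high is the climb? The calculation gives a 38.5 kcal/mol barrier in free energy (low modes after Grimme, 1 atm) above the reactant at its lowest located minimum at ωB97M-V/def2-TZVP//B3LYP-D3(BJ)/def2-SVP in the gas phase. The blind forecast of 33.0 kcal/mol for the barrier in free energy (low modes after Grimme, 1 atm) above the reactant at its lowest located minimum at ωB97M-V/def2-TZVP//B3LYP-D3(BJ)/def2-SVP in the gas phase was 5.5 kcal/mol too low.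

What separates the two ends of the step? For the whole step there is a reaction energy of -49.6 kcal/mol in free energy (low modes after Grimme, 1 atm) between the separate, relaxed molecules of the two sides at ωB97M-V/def2-TZVP//B3LYP-D3(BJ)/def2-SVP in the gas phase. Does anything intervene between those ends? The path runs in one stage, with a single imaginary frequency of 400i cm-1 at the saddle point.

Now the bonds, one at a time, beginning with the migrating carbon. What happens to C5-C1? The optimised structure has C5-C1 at 1.48 Å at the reactant end of the path and C5-C1 at 1.56 Å at the transition state. The forecast of 1.95 Å for C5-C1 was 0.39 Å too long.

And the other bond at C5? The same geometry has C5-N3 at 2.20 Å against C5-N3 at 1.44 Å at the product end of the path.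

What of the ring bonds? The carbon dioxide fragment hangs on C6-O8, and the path takes that bond from C6-O8 at 1.38 Å at the reactant end of the path to C6-O8 at 2.20 Å at the transition state. The forecast of 1.75 Å for C6-O8 was 0.45 Å too short.

N3-O7 remains to be asked about. It stands at N3-O7 at 1.41 Å at the reactant end of the path and at N3-O7 at 1.94 Å at the transition state.

Which of these stretches carry the imaginary mode? N3-O7 makes up 46% of the stretching of the four forming and breaking bonds in the imaginary mode, and C6-O8 makes up 36% of the stretching of the four forming and breaking bonds in the imaginary mode. For the bonds at C5, C5-N3 makes up 15% of the stretching of the four forming and breaking bonds in the imaginary mode, and C5-C1 makes up 3% of the stretching of the four forming and breaking bonds in the imaginary mode.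

Distances are one measure; what of the bonding itself? The bond orders are of Wiberg's kind, in the IAO basis and the charges are IAO charges, at B3LYP-D3(BJ)/def2-SVP. The ring bonds at the saddle point have a bond order of 0.17 for C6-O8 at the transition state and a bond order of 0.34 for N3-O7. The calculation assigns the bonds at C5 a bond order of 0.82 for C5-C1 and a bond order of 0.15 for C5-N3. For C1-O8 and O7-C6 there are a bond order of 1.52 for C1-O8 and a bond order of 1.70 for O7-C6.

Where does the charge sit on the oxygens? O8 carries -0.31 e on O8 at the reactant end of the path and -0.49 e on O8 at the transition state. O7 carries -0.22 e on O7 at the reactant end of the path and -0.30 e on O7 at the transition state.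

How far has each bond come? C6-O8 has covered 83% of the way to its product bond order, and N3-O7 has covered 66% of the way to its product bond order. C5-C1 has covered 20% of the way to its product bond order, and C5-N3 has covered 14% of the way to its product bond order. The four forming and breaking bonds have made 46% of their change in bond order on average. On the question of where the saddle point sits, the blind forecast that the transition state would be central holds: the saddle point is central.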